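`COc1ccc2nc(C3=N[C@@H]([C:9](=O)[O-:8])C(C)(C)S3)sc2c1.C[CH2:5][Br:3]`

Look at the board with me. Two bonds matter here, O8-C5 and C5-Br3, and you can find both labels in this reaction: `COc1ccc2nc(C3=N[C@@H]([C:9](=O)[O-:8])C(C)(C)S3)sc2c1.C[CH2:5][Br:3]>>COc1ccc2nc(C3=N[C@@H]([C:9](=O)[O:8][CH2:5]C)C(C)(C)S3)sc2c1.[Br-:3]`. O8-C5 forms and C5-Br3 breaks. In the substrate, O8 is a carboxylate oxygen on C9, with the negative charge drawn on it. In the bromoethane, C5 is the methylene carbon, bonded to Br3. In the products, O8 is bonded to C5, and Br3 stands alone as bromide.

This is an SN2 attack on an alkyl halide by a carboxylate.

What is open, then? How high is the barrier, and which of several correct numbers do you quote for one saddle point? Here is the convention: the scale is gas-phase electronic energy, and a barrier counts from the separated molecules, where nothing else is named. OrbMol v2, a neural network potential, gave the geometries and energies.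

What does the bare electronic energy give you? The saddle point carries a 2.8 kcal/mol barrier above the separated molecules, in electronic energy. Only one starting conformer was followed.

Now change the kind of energy. What does the treatment of low modes after Grimme do? It places each vibration between a plain oscillator and a free rotor, closer to the rotor the softer the vibration. On this footing the saddle point carries a 15.4 kcal/mol barrier above the separated molecules, in free energy (298 K, 1 atm, low modes after Grimme). Free energy in place of electronic energy raises the barrier, counted from the separated molecules, by 12.6 kcal/mol. Most of that rise is the price of joining two freely moving molecules into one.

And where do you begin the count? Two partners give you two possible zeros: apart from each other, or held together in the minimum they form. Go back to the bare energy and change the zero. The saddle point now carries a 15.7 kcal/mol barrier above the complex of the two partners, in electronic energy. Counted from the complex of the two partners the barrier in electronic energy is 12.9 kcal/mol higher than counted from the separated molecules.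

What about free energy from that same zero? Here the saddle point carries a 16.0 kcal/mol barrier above the complex of the two partners, in free energy. The potential was trained to reproduce ωB97M-V/def2-TZVPD results.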